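`COC(OC)[C:7](=[CH2:3])[CH2:6][O:9][C:8](C)=[S:5]`

Before any energy, look at what hangs on the atoms that react. C6 is a methylene carbon carrying O9, and O9 is bonded to C8, which bears a methyl group and a double bond to the sulfur S5. C6 is also joined to C7, the alkene carbon. C7 carries a carbon with two methoxy groups on it, and its double bond runs out to the methylene end C3. So sulfur and the alkene end sit at opposite ends of a six-atom chain, S5, C8, O9, C6, C7, C3.

The step as drawn is `COC(OC)[C:7](=[CH2:3])[CH2:6][O:9][C:8](C)=[S:5]>>COC(OC)[C:7]([CH2:3][S:5][C:8](C)=[O:9])=[CH2:6]`.

The step drawn here, read from left to right, is a concerted [3,3] rearrangement of an O-allylic thiono compound to the S-allylic thiolo compound.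

Reading the two sides, S5-C3 forms and O9-C6 breaks. C8-O9 rises to a double bond and S5-C8 drops to a single bond. C6-C7 rises to a double bond and C7-C3 drops to a single bond. At the transition state the reacting atoms form a ring of six atoms, a chair.

As someone planning a reaction, I want one number for the barrier. How high is it, and what happens to that number when the energy is counted another way? Where does the count start? And where does the step end up?

For all of this, read every energy as electronic energy at ωB97M-V/def2-TZVP on geometries from B3LYP-D3(BJ)/def2-SVP in the gas phase unless the sentence names something else, and every barrier as measured from the reactant at its lowest located minimum. The calculation starts us off with a 33.0 kcal/mol barrier in electronic energy above the reactant at its lowest located minimum at ωB97M-V/def2-TZVP//B3LYP-D3(BJ)/def2-SVP in the gas phase.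

Now go through the kinds of energy in turn. Zero-point energy brings a 31.1 kcal/mol barrier in electronic energy with zero-point energy above the reactant at its lowest located minimum at ωB97M-V/def2-TZVP//B3LYP-D3(BJ)/def2-SVP in the gas phase. Enthalpy comes next, with a 31.0 kcal/mol barrier in enthalpy above the reactant at its lowest located minimum at ωB97M-V/def2-TZVP//B3LYP-D3(BJ)/def2-SVP in the gas phase. Free energy is the kind a chemist tends to reach for, and here it stands as a 31.7 kcal/mol barrier in free energy (harmonic, 1 atm) above the reactant at its lowest located minimum at ωB97M-V/def2-TZVP//B3LYP-D3(BJ)/def2-SVP in the gas phase. Handling the low modes differently gives a 31.5 kcal/mol barrier in free energy (low modes after Grimme, 1 atm) above the reactant at its lowest located minimum at ωB97M-V/def2-TZVP//B3LYP-D3(BJ)/def2-SVP in the gas phase.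

The standard state of a free energy for dissolved molecules is the agreed concentration at which every species is taken to stand, in place of an agreed gas pressure. On that footing the harmonic treatment gives a 31.7 kcal/mol barrier in free energy (harmonic, 1 M) above the reactant at its lowest located minimum at ωB97M-V/def2-TZVP//B3LYP-D3(BJ)/def2-SVP in the gas phase. The Grimme treatment gives a 31.5 kcal/mol barrier in free energy (low modes after Grimme, 1 M) above the reactant at its lowest located minimum at ωB97M-V/def2-TZVP//B3LYP-D3(BJ)/def2-SVP in the gas phase.

Then there is the starting point of the count. One molecule goes in here, so the question is which minimum of that molecule serves as the zero. The path has a starting point of its own, and from there comes a 33.0 kcal/mol barrier in electronic energy above the minimum at the reactant end of the path at ωB97M-V/def2-TZVP//B3LYP-D3(BJ)/def2-SVP in the gas phase.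

That leaves the end of the step. The geometry method gives a -11.6 kcal/mol reaction energy in electronic energy between the minima at the two ends of the path at B3LYP-D3(BJ)/def2-SVP in the gas phase. The step ends with a -12.8 kcal/mol reaction energy in electronic energy between the minima at the two ends of the path at ωB97M-V/def2-TZVP//B3LYP-D3(BJ)/def2-SVP in the gas phase.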